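Groups on the reacting atoms as drawn, in `N[C:3](C/[CH:2]=[CH:8]/O)=[O:7]>>N[C@:3]12C[C@H:2]1[C@H:8](O)[O:7]2`: C3 is an amide carbon holding the amino group and the doubly bonded O7, C8 is an alkene carbon holding a hydroxyl group, and C2, the other alkene carbon, is joined to C3 through one methylene carbon. The steps of one class all share one pattern of changing bonds between the same elements; in this step a carbon-carbon bond forms, a carbon-oxygen bond forms, a carbon-carbon double bond becomes a single bond and a carbon-oxygen double bond becomes a single bond; the members are steps that start from one molecule, taken from a public data set and computed anew. The class takes in which changing bonds share an atom and leaves out all else in a structure; in size the members go up to 9 non-hydrogen atoms. The reactant is one open chain of four carbons, with an amide at one end and an enol at the other. Two bonds form: C3-C2 joins the amide carbon to the alkene carbon next to the methylene, and C8-O7 joins the hydroxyl-bearing carbon to the amide oxygen. C8-C2 drops to a single bond, and C3-O7 drops to a single bond. At the saddle point C3, C2, C8 and O7 form a ring of four atoms. The product is a bicyclic skeleton of five ring atoms: a three-membered ring of C3, C2 and the methylene carbon shares the new C3-C2 bond with a four-membered ring of C3, C2, C8 and O7. C3 is now a saturated ring carbon holding the amino group, C8 a saturated ring carbon holding the hydroxyl group and one hydrogen, C2 a ring carbon with one hydrogen, and O7 the ring oxygen bridging C3 and C8. The geometries come from B3LYP-D3(BJ)/def2-SVP; the barriers, electronic energies in the gas phase, count from the minimum at the reactant end of the path. Between M06-2X/def2-TZVP and ωB97M-V/def2-TZVP this step's barrier moves by -0.7 kcal/mol: from 62.1 kcal/mol to 61.4 kcal/mol. In its class, 118 steps computed alike, the same change comes to -1.8 kcal/mol in the median and to between -2.7 kcal/mol and -0.7 kcal/mol in eight of ten: this step lies at the upper edge of that span. The barrier at M06-2X/def2-TZVP with the class's median added came within 1.1 kcal/mol of the barrier at ωB97M-V/def2-TZVP in eight of ten or more of these steps: allow for as much on a next step of the class. Taken as it is, this step's barrier at M06-2X/def2-TZVP misses the one at ωB97M-V/def2-TZVP by 0.7 kcal/mol; with the median added the sum reads 60.3 kcal/mol and misses by 1.1 kcal/mol: within the allowance; here the barrier at M06-2X/def2-TZVP taken as it is lies nearer than the sum. This step belongs to the 118 steps counted.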